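`C[N+:1](C)([CH2:3][C:5](CC#N)=[CH2:7])[O-:9]>>C[N:1](C)[O:9][CH2:7][C:5](CC#N)=[CH2:3]`

`CCC(=O)[C:5](=[CH2:7])[CH2:3][N+:1](C)(C)[O-:9]>>CCC(=O)[C:5]([CH2:7][O:9][N:1](C)C)=[CH2:3]`

Read from left to right, both reactions drawn here are of one class: each is a [2,3]-Meisenheimer rearrangement of an allylic amine oxide.

Same in both: the reactant is a tertiary amine oxide. N1 bears a formal plus charge, two methyl groups, O9 with a formal minus charge, and the methylene C3. C3 is bonded to C5, and C5 is double-bonded to the terminal methylene C7, which gives the reacting chain O9, N1, C3, C5, C7. Both reactions change the same bonds: C7-O9 forms and N1-C3 breaks. C5-C3 rises to a double bond, and C7-C5 drops to a single bond. N1 and O9 stay bonded to each other, and the two methyl groups on N1 stay untouched.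

The one group that differs sits on C5. In the cyanomethyl member it is a cyanomethyl group, joined to C5 through its methylene carbon, with the cyano group on that methylene. In the propanoyl member it is a propanoyl group, joined to C5 through its carbonyl carbon, with an ethyl group on that carbon. No bond forms or breaks at C5 itself as drawn, and C5 is the neighbour of both C3, the atom that parts from N1, and C7, the atom that bonds to O9. Each product is a neutral hydroxylamine ether: N1 with its two methyl groups is bonded to O9, O9 to C7, and C3 is now the terminal methylene of the double bond, with the group on C5 unchanged.

A gap is called only where it is larger than 1.0 kcal/mol; the energies in both media rest on the geometries optimised in the gas phase; every barrier below is an electronic energy at B3LYP-D3(BJ)/def2-SVP; the two barriers have the same kind of zero: the reactant at its lowest located minimum.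

In the gas phase one finds a barrier of 14.8 kcal/mol for the cyanomethyl member and of 10.0 kcal/mol for the propanoyl member: the two lie 4.8 kcal/mol apart, and the propanoyl member has the lower barrier.

In a conductor-like polarizable continuum model of acetonitrile the barrier is 19.8 kcal/mol for the cyanomethyl member and 14.2 kcal/mol for the propanoyl member; the propanoyl member's is the lower by 5.6 kcal/mol.

The barriers move by +5.0 kcal/mol for the cyanomethyl member and by +4.2 kcal/mol for the propanoyl member between the gas phase and the conductor-like model of acetonitrile; the propanoyl member's barrier less the cyanomethyl member's makes a gap of -4.8 kcal/mol before the change and of -5.6 kcal/mol after, a move of 0.8 kcal/mol.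

Taking the counted pairs of the class together, 196 pairs of 103 reactions, a single barrier moves by a median of 4.2 kcal/mol, the gap of a pair by a median of 0.8 kcal/mol, signs left aside; eight of ten gaps stay within 1.4 kcal/mol; where the gap is called in the gas phase, in 110 pairs, the order holds in the conductor-like model of acetonitrile in 99, turns in none and is too close to call in 11; the class's count takes in this pair too.

When a further pair of the class is taken up, the estimate of the gap in the conductor-like model of acetonitrile is the gap in the gas phase, to within 1.4 kcal/mol in eight cases of ten; the barriers themselves move at least twice as far: 4.2 kcal/mol in the median against 0.8 kcal/mol; these numbers are on the change of medium alone, not on how true the continuum model is.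

Here the gap moves by 0.8 kcal/mol, which is within the allowance of 1.4 kcal/mol; the propanoyl member has the lower barrier in the gas phase and in the conductor-like model of acetonitrile alike: the order holds.

How often such an estimate holds was counted on some computed cases of the class; for further cases it may hold less often.

Outside that comparison, on the same geometries, the more reliable ωB97M-V/def2-TZVP gives gas-phase barriers of 24.2 kcal/mol for the cyanomethyl member and 17.3 kcal/mol for the propanoyl member.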